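`CC(C)/[CH:5]=[S+:1]/[O-:9].C/[CH:7]=[CH:8]\C(F)(F)F>>CC(C)[C@H:5]1[S:1][O:9][C@@H:7](C)[C@H:8]1C(F)(F)F`

`CC(C)/[CH:5]=[S+:1]/[O-:9].CC/[CH:8]=[CH:7]\C>>CC[C@@H:8]1[C@H:5](C(C)C)[S:1][O:9][C@@H:7]1C`

Taken from left to right as drawn, the one reaction is a 1,3-dipolar cycloaddition of a sulfine (a thiocarbonyl oxide) to an alkene and so is the other.

One group on C8 separates the two drawings: the trifluoromethyl member has a trifluoromethyl group there, and the ethyl member has an ethyl group. Reading the scheme from the left, each reaction starts from two molecules. One is the sulfine, in which C5 is doubly bonded to S1 and S1 is bonded to O9, with a positive charge drawn on S1 and a negative charge on O9. C5 also carries an isopropyl group. The other is an alkene with a double bond between C7 and C8, a methyl group on C7 and the varied group on C8. The right-hand side of each reaction is a single molecule, a ring of five atoms: C5, S1, O9, C7 and C8. Two bonds form, C5-C8 and O9-C7. C5-S1 drops to a single bond. C8-C7 drops to a single bond. The charges on S1 and O9 are gone from the drawing, and no bond breaks as drawn. The varied group stands directly on an atom whose bonds change. On the left, C8 is a carbon of the alkene double bond. On the right, C8 is the ring carbon between C5 and C7, and the group is still attached to it.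

The structures of reactants and products were optimised once, in the gas phase, and both media use them; lower means further towards the negative; at 1.0 kcal/mol or less apart, two reaction energies are too close to call; the level B3LYP-D3(BJ)/def2-SVP and electronic energy are common to the four reaction energies; one definition serves both members: right-hand side less left-hand side, taken between the separate, relaxed molecules of the two sides.

The trifluoromethyl member has a reaction energy of -44.9 kcal/mol in the gas phase, the ethyl member one of -43.0 kcal/mol; the trifluoromethyl member's reaction energy is the lower of the two, by 1.9 kcal/mol.

Taken in a conductor-like polarizable continuum model of toluene, the reaction energy is -42.7 kcal/mol in the trifluoromethyl member's case and -41.6 kcal/mol in the ethyl member's, so that the trifluoromethyl member lies 1.1 kcal/mol lower.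

The difference, the ethyl member's reaction energy less the trifluoromethyl member's, is itself a reaction energy: that of a formal exchange, the ethyl member's reaction run forwards and the trifluoromethyl member's run backwards.

On going from the gas phase to the conductor-like model of toluene the reaction energy of the trifluoromethyl member shifts by +2.2 kcal/mol, the one of the ethyl member by +1.4 kcal/mol; the difference was +1.9 kcal/mol and becomes +1.1 kcal/mol: a change of 0.8 kcal/mol.

For 480 pairs from 376 reactions of the class, the median sizes are 1.8 kcal/mol for the shift of a reaction energy and 0.3 kcal/mol for the change of a difference; in eight pairs out of ten the change stays at 0.5 kcal/mol or less; for the 374 pairs that can be ranked in the gas phase, the ranking in the conductor-like model of toluene is the same in 364, reversed in none and too close to call in 10; that count includes this pair.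

In the case of one more pair from this class, the difference in the gas phase is kept as the estimate in the conductor-like model of toluene, with 0.5 kcal/mol either way covering eight cases out of ten; the ranking is kept in 364 of 374 ranked pairs; single reaction energies are shifted at least twice as much, 1.8 kcal/mol against 0.3 kcal/mol in the median; what is measured is the change of medium, not the error of the continuum model.

This pair: a change of 0.8 kcal/mol in the difference, outside the 0.5 kcal/mol that covers eight pairs in ten; the ranking is the same both times: the trifluoromethyl member lies lower in the gas phase and in the conductor-like model of toluene.

How often such an estimate holds was counted on some computed cases of the class; for further cases it may hold less often.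

Oxidised sulfur needs a larger basis than def2-SVP. On the same geometries the more reliable ωB97M-V/def2-TZVP gives gas-phase reaction energies of -35.1 kcal/mol for the trifluoromethyl member and -35.4 kcal/mol for the ethyl member. By those values the two reaction energies are too close to rank. In toluene, by the same solvent shifts as above, they become -32.9 kcal/mol for the trifluoromethyl member and -34.0 kcal/mol for the ethyl member, so there the ethyl member has the lower reaction energy, the reverse of the order found above.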